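The forecaster could see the structures and the bonds that change, and it could see no number of the calculation. The reaction as drawn is `CC(=O)c1ccc(-c2ccc(-[c:7]3[n:5][s:1][c:8](=O)[o:6]3)o2)cc1>>CC(=O)c1ccc(-c2ccc([C:7]#[N+:5][S-:1])o2)cc1.O=[C:8]=[O:6]`. As drawn, from left to right, this step is a loss of carbon dioxide from a 1,3,4-oxathiazol-2-one to a nitrile sulfide.

Reading the left side: the five-membered ring runs C7, N5, S1, C8, O6 and back to C7. C8 carries an exocyclic carbonyl oxygen. C7 carries a furan ring, and the furan in turn carries a phenyl ring bearing an acetyl group. Two bonds break, C7-O6 and S1-C8. C8 leaves with O6 and the exocyclic oxygen as carbon dioxide. C7, N5 and S1 stay on the furan as a chain, drawn with a triple bond between C7 and N5, a positive nitrogen and a negative sulfur.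

The forecaster reasoned that the barrier would depend on how well the two leaving fragments were stabilized. It reasoned that the ring was stabilized and that both bonds had to stretch. It expected S1-C8 to be the weaker and longer bond, so it expected that bond to be stretched clearly beyond its normal length. The forecaster thought C7-O6 would be the shorter and stronger bond, and it expected conjugation with the substituent on C7 to reinforce it. That bond should stay the shorter of the two at the transition state. The forecaster judged that the transition state would be central.

Now to the calculation, bond by bond. Take the ring oxygen and its link to the furan-bearing carbon: the optimised structures have C7-O6 at 1.37 Å at the reactant end of the path and then C7-O6 at 2.03 Å at the transition state. The forecast of 1.95 Å for C7-O6 is 0.08 Å shorter than the calculated value and counts as a hit. On the sulfur side the path runs from S1-C8 at 1.79 Å at the reactant end of the path to S1-C8 at 2.22 Å at the transition state. For this one, the forecast of 2.30 Å for S1-C8 is 0.08 Å longer than the calculated value and counts as a hit.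

Lengths done, on to the electrons. The bond orders are of Wiberg's kind, in the IAO basis and the charges are IAO charges, at B3LYP-D3(BJ)/def2-SVP. The two breaking bonds come in at a bond order of 0.28 for C7-O6 at the transition state and a bond order of 0.51 for S1-C8. Within the two fragments the calculation has a bond order of 2.19 for C7-N5 and a bond order of 1.55 for C8-O6. Charges next, read in pairs: the path sets S1 with a charge of 0.35 e at the reactant end of the path beside S1 with a charge of 0.11 e at the transition state, and C8 with a charge of 0.37 e at the reactant end of the path beside C8 with a charge of 0.52 e at the transition state.

How far have the bonds come? C7-O6 has made 73% of its change in bond order, and S1-C8 has made 51% of its change in bond order. The two breaking bonds have made 62% of their change in bond order on average. The blind forecast that the transition state would be central does not hold: this is a late transition state. Along the path the bonds change in one stage.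

That leaves the energies. Energies are given in free energy (harmonic, 1 atm) at ωB97M-V/def2-TZVP//B3LYP-D3(BJ)/def2-SVP in the gas phase, unless something else is named, and a barrier is counted from the reactant at its lowest located minimum. For the whole step the calculation lands on a reaction energy of 8.2 kcal/mol in free energy (harmonic, 1 atm) between the separate, relaxed molecules of the two sides at ωB97M-V/def2-TZVP//B3LYP-D3(BJ)/def2-SVP in the gas phase. The climb itself comes out as a 39.9 kcal/mol barrier in free energy (harmonic, 1 atm) above the reactant at its lowest located minimum at ωB97M-V/def2-TZVP//B3LYP-D3(BJ)/def2-SVP in the gas phase. The blind forecast of 33.0 kcal/mol for the barrier in free energy (harmonic, 1 atm) above the reactant at its lowest located minimum at ωB97M-V/def2-TZVP//B3LYP-D3(BJ)/def2-SVP in the gas phase lies 6.9 kcal/mol under the calculated value.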